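Student: When somebody quotes the barrier of this cycloaddition, which number do they mean?

Tutor: Let us look at the molecules before any number. The diene `[CH2:7]=[CH:8][C:6](=[CH2:4])OC` carries a methoxy group on C6, the inner carbon next to the methylene end C4; its other methylene end is C7, joined to C6 through C8. The alkene `[CH2:3]=[C:9](Cl)C(=O)OC` has a chlorine and a methyl ester group on C9, while C3 is a plain methylene end. Two bonds form, C7-C3 and C4-C9, and the reacting atoms make a ring of six atoms at the endo transition state. In the product `COC(=O)[C@@:9]1(Cl)[CH2:3][CH2:7][CH:8]=[C:6](OC)[CH2:4]1` C9 has four non-hydrogen neighbours, and the methoxy group still stands on a double bond.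

From the structures alone, the forecaster reasoned that the methoxy group pushes electron density into the diene. It thought that ester and chlorine make the alkene the poorer partner, so the polarity of the two should suit each other and keep the climb below that of plain partners. The forecaster expected the fully substituted centre at C9 to add some cost. For the reaction energy it reasoned that trading two pi bonds for two sigma bonds should release much energy, and that the substituted carbon and the lost diene conjugation would take a little back.

Now a convention, said once: unless something else is named, an energy here is an electronic energy at ωB97M-V/def2-TZVP on geometries from B3LYP-D3(BJ)/def2-SVP in the gas phase, and a barrier is counted from the separated molecules. For this saddle point the calculation gives a barrier of 18.9 kcal/mol in electronic energy above the separated molecules at ωB97M-V/def2-TZVP//B3LYP-D3(BJ)/def2-SVP in the gas phase. The blind forecast of 18.0 kcal/mol for the barrier in electronic energy above the separated molecules at ωB97M-V/def2-TZVP//B3LYP-D3(BJ)/def2-SVP in the gas phase was 0.9 kcal/mol too low, which counts as a hit. The energy of the whole step comes next: the blind forecast of -38.0 kcal/mol for the reaction energy in electronic energy between the separate, relaxed molecules of the two sides at ωB97M-V/def2-TZVP//B3LYP-D3(BJ)/def2-SVP in the gas phase was 11.5 kcal/mol too high.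

The starting point of the count can be changed. With the complex as zero, the same saddle point has a barrier of 19.4 kcal/mol in electronic energy above the complex of the two partners at ωB97M-V/def2-TZVP//B3LYP-D3(BJ)/def2-SVP in the gas phase. At the geometry's own level, counted from the complex of the two partners the barrier in electronic energy at B3LYP-D3(BJ)/def2-SVP in the gas phase is 3.1 kcal/mol higher than counted from the separated molecules. The depth of the complex is no sharp number here: in a double-zeta basis close partners borrow each other's basis functions, and that lowers both the complex and the transition state by a few kcal/mol against the separated molecules.

Then the method can be changed while the geometries stay: keeping the structures of the saddle point and of the minima on both sides as B3LYP-D3(BJ)/def2-SVP gave them, the barrier in electronic energy above the separated molecules in the gas phase is 10.5 kcal/mol at B3LYP-D3(BJ)/def2-SVP, 22.1 kcal/mol at B3LYP/6-31G(d), 10.3 kcal/mol at B3LYP-D3(BJ)/6-31G(d), 13.2 kcal/mol at PBE0-D3(BJ)/def2-TZVP and 18.9 kcal/mol at ωB97M-V/def2-TZVP. As shifts, set against B3LYP-D3(BJ)/def2-SVP, B3LYP/6-31G(d)//B3LYP-D3(BJ)/def2-SVP raises the barrier, counted from the separated molecules, by 11.6 kcal/mol, both in electronic energy in the gas phase. Likewise, set against B3LYP-D3(BJ)/def2-SVP, PBE0-D3(BJ)/def2-TZVP//B3LYP-D3(BJ)/def2-SVP raises the barrier, counted from the separated molecules, by 2.7 kcal/mol, both in electronic energy in the gas phase.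

The medium comes at the end. For the polar solvent, going from the gas phase to the SMD (solvation model based on density) continuum model of acetonitrile at B3LYP-D3(BJ)/def2-SVP, in electronic energy, moves the barrier, counted from the separated molecules, by 0.3 kcal/mol, which counts as about the same. For the other one, going from the gas phase to the SMD (solvation model based on density) continuum model of toluene at B3LYP-D3(BJ)/def2-SVP, in electronic energy, moves the barrier, counted from the separated molecules, by 0.4 kcal/mol, which counts as about the same.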